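Take the step as drawn, `CS/[CH:9]=[CH:1]/[CH:6]=[CH2:3].CCOC(=O)C[CH:2]=[O:5]>>CCOC(=O)C[C@@H:2]1[C@@H:9](SC)[CH:1]=[CH:6][CH2:3][O:5]1`, and begin with what sits on the reacting atoms. C9, at one end of the diene, carries a methylthio group, while C3 at the other end is a bare methylene. C2 is the aldehyde carbon and O5 is its oxygen. The chain on C2 is a methylene joined to the ethyl ester group.

What has to happen? Two bonds form, C9-C2 and C3-O5. C1-C6 rises to a double bond, while C9-C1, C6-C3 and C2-O5 each drop to a single bond. As drawn, from left to right, this step is a hetero-Diels-Alder reaction of a diene with a heterodienophile.

How hard should this be, with only the structures to go on? The forecaster reasoned that the methylthio group made the diene a good donor, but it judged that the nucleophilic end was C3, remote from sulfur. It expected this orientation to run against the natural polarity and to gain less from charge transfer. It reasoned that an aldehyde with no acid activation would be a modest dienophile. Both points were expected to push the barrier up.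

And the energy of the whole step? The forecaster reasoned that two pi bonds would be traded for two sigma bonds. It expected the step to release energy, and it thought the carbon-oxygen bond would be less rewarding than in an all-carbon case.

Now to the calculation. The level is ωB97M-V/def2-TZVP//B3LYP-D3(BJ)/def2-SVP in the gas phase, the energies are given in electronic energy and a barrier is counted from the separated molecules, unless something else is named. The climb to the saddle point comes out as a 22.9 kcal/mol barrier in electronic energy above the separated molecules at ωB97M-V/def2-TZVP//B3LYP-D3(BJ)/def2-SVP in the gas phase. The blind forecast of 27.0 kcal/mol for the barrier in electronic energy above the separated molecules at ωB97M-V/def2-TZVP//B3LYP-D3(BJ)/def2-SVP in the gas phase turned out 4.1 kcal/mol too high.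

Is that the only number you can quote for this saddle point? Take zero-point energy into account, and you arrive at a 25.6 kcal/mol barrier in electronic energy with zero-point energy above the separated molecules at ωB97M-V/def2-TZVP//B3LYP-D3(BJ)/def2-SVP in the gas phase. The enthalpy of activation is the heat content of the saddle point minus that of the separated molecules, with zero-point and thermal energy included. Turn to enthalpy, and you reach a 24.4 kcal/mol barrier in enthalpy above the separated molecules at ωB97M-V/def2-TZVP//B3LYP-D3(BJ)/def2-SVP in the gas phase. Free energy is next, with a 40.0 kcal/mol barrier in free energy (harmonic, 1 atm) above the separated molecules at ωB97M-V/def2-TZVP//B3LYP-D3(BJ)/def2-SVP in the gas phase. Change the treatment of the low modes, and the same saddle point stands at a 40.6 kcal/mol barrier in free energy (low modes after Grimme, 1 atm) above the separated molecules at ωB97M-V/def2-TZVP//B3LYP-D3(BJ)/def2-SVP in the gas phase. What about the standard state? You then have a 38.2 kcal/mol barrier in free energy (harmonic, 1 M) above the separated molecules at ωB97M-V/def2-TZVP//B3LYP-D3(BJ)/def2-SVP in the gas phase, and beside it a 38.7 kcal/mol barrier in free energy (low modes after Grimme, 1 M) above the separated molecules at ωB97M-V/def2-TZVP//B3LYP-D3(BJ)/def2-SVP in the gas phase.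

Where does the step lead? The two sides differ by a reaction energy that comes to -29.3 kcal/mol in electronic energy between the separate, relaxed molecules of the two sides at ωB97M-V/def2-TZVP//B3LYP-D3(BJ)/def2-SVP in the gas phase. The blind forecast of -17.0 kcal/mol for the reaction energy in electronic energy between the separate, relaxed molecules of the two sides at ωB97M-V/def2-TZVP//B3LYP-D3(BJ)/def2-SVP in the gas phase turned out 12.3 kcal/mol too high. The path itself has a reaction energy that comes to -23.0 kcal/mol in electronic energy between the minima at the two ends of the path at ωB97M-V/def2-TZVP//B3LYP-D3(BJ)/def2-SVP in the gas phase. Its geometries give a reaction energy that comes to -19.2 kcal/mol in electronic energy between the minima at the two ends of the path at B3LYP-D3(BJ)/def2-SVP in the gas phase.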